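`Fc1ccc([C:1]2(c3ccc(F)cc3)[N:3]=[N:2][CH2:4][S:7]2)cc1`

I read the reactant as drawn. Its ring has five atoms. C1 carries two fluorophenyl groups and is bonded to S7 and N3. C4 is a methylene group between N2 and S7. N2 and N3 are joined by a double bond.

I write the reaction down before going further: `Fc1ccc([C:1]2(c3ccc(F)cc3)[N:3]=[N:2][CH2:4][S:7]2)cc1>>Fc1ccc([C-:1](c2ccc(F)cc2)[S+:7]=[CH2:4])cc1.[N:3]#[N:2]`.

The bonds C4-N2 and N3-C1 break, and dinitrogen leaves the ring.

As drawn, from left to right, this step is a loss of dinitrogen from a 2,5-dihydro-1,3,4-thiadiazole to a reactive thiocarbonyl ylide, which goes on to a thiirane in the Barton-Kellogg olefination.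

Before I look at any energy, I set down what the structures suggested to a forecaster. The forecaster reasoned that a ring like this should shed dinitrogen on gentle warming. It reasoned that the two aryl groups on C1 should ease the barrier by taking up negative charge. The forecaster judged that the loss of dinitrogen should pay for turning two single bonds into a high-energy ylide. It expected the aryl groups to carry the negative end of that dipole. It expected the sulfur to carry the positive end. It expected the step to run downhill in electronic energy.

Now I fix the convention. The level is ωB97M-V/def2-TZVP//B3LYP-D3(BJ)/def2-SVP in the gas phase and the energies are given in electronic energy, unless something else is named; a barrier is counted from the reactant at its lowest located minimum.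

How high is the climb? The calculation gives a 25.0 kcal/mol barrier in electronic energy above the reactant at its lowest located minimum at ωB97M-V/def2-TZVP//B3LYP-D3(BJ)/def2-SVP in the gas phase.

The blind forecast of 26.0 kcal/mol for the barrier in electronic energy above the reactant at its lowest located minimum at ωB97M-V/def2-TZVP//B3LYP-D3(BJ)/def2-SVP in the gas phase came out 1.0 kcal/mol too high, which counts as a hit.

Next I change the kind of energy and keep the saddle point. Zero-point energy is the vibrational energy that a molecule keeps even in its lowest vibrational state. With that term included, I get a 22.6 kcal/mol barrier in electronic energy with zero-point energy above the reactant at its lowest located minimum at ωB97M-V/def2-TZVP//B3LYP-D3(BJ)/def2-SVP in the gas phase. Going from electronic energy to electronic energy with zero-point energy at B3LYP-D3(BJ)/def2-SVP in the gas phase lowers the barrier, counted from the reactant at its lowest located minimum, by 2.4 kcal/mol.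

Enthalpy comes next, with a 22.9 kcal/mol barrier in enthalpy above the reactant at its lowest located minimum at ωB97M-V/def2-TZVP//B3LYP-D3(BJ)/def2-SVP in the gas phase. Going from electronic energy to enthalpy at B3LYP-D3(BJ)/def2-SVP in the gas phase lowers the barrier, counted from the reactant at its lowest located minimum, by 2.1 kcal/mol.

Then I take free energy and find a 22.9 kcal/mol barrier in free energy (harmonic, 1 atm) above the reactant at its lowest located minimum at ωB97M-V/def2-TZVP//B3LYP-D3(BJ)/def2-SVP in the gas phase. Going from electronic energy to free energy (harmonic, 1 atm) at B3LYP-D3(BJ)/def2-SVP in the gas phase lowers the barrier, counted from the reactant at its lowest located minimum, by 2.1 kcal/mol.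

I treat the low modes differently and reach a 22.5 kcal/mol barrier in free energy (low modes after Grimme, 1 atm) above the reactant at its lowest located minimum at ωB97M-V/def2-TZVP//B3LYP-D3(BJ)/def2-SVP in the gas phase. Going from electronic energy to free energy (low modes after Grimme, 1 atm) at B3LYP-D3(BJ)/def2-SVP in the gas phase lowers the barrier, counted from the reactant at its lowest located minimum, by 2.5 kcal/mol.

I change the standard state and note a 22.9 kcal/mol barrier in free energy (harmonic, 1 M) above the reactant at its lowest located minimum at ωB97M-V/def2-TZVP//B3LYP-D3(BJ)/def2-SVP in the gas phase. With the low modes treated the same way, I note a 22.5 kcal/mol barrier in free energy (low modes after Grimme, 1 M) above the reactant at its lowest located minimum at ωB97M-V/def2-TZVP//B3LYP-D3(BJ)/def2-SVP in the gas phase.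

Now I hold the geometries still and change the level. With the saddle point and the minima on both sides kept as optimised at B3LYP-D3(BJ)/def2-SVP, the barrier in electronic energy above the reactant at its lowest located minimum in the gas phase comes to 19.6 kcal/mol at B3LYP-D3(BJ)/def2-SVP, 19.3 kcal/mol at B3LYP-D3(BJ)/6-31G(d), 26.0 kcal/mol at M06-2X/6-31G(d), 25.0 kcal/mol at ωB97X-D/def2-TZVP and 25.0 kcal/mol at ωB97M-V/def2-TZVP.

I take the shifts one at a time. Going from B3LYP-D3(BJ)/def2-SVP to B3LYP-D3(BJ)/6-31G(d)//B3LYP-D3(BJ)/def2-SVP, in electronic energy in the gas phase, moves the barrier, counted from the reactant at its lowest located minimum, by 0.3 kcal/mol, which counts as about the same. Going from B3LYP-D3(BJ)/def2-SVP to M06-2X/6-31G(d)//B3LYP-D3(BJ)/def2-SVP, in electronic energy in the gas phase, raises the barrier, counted from the reactant at its lowest located minimum, by 6.4 kcal/mol. Going from B3LYP-D3(BJ)/def2-SVP to ωB97X-D/def2-TZVP//B3LYP-D3(BJ)/def2-SVP, in electronic energy in the gas phase, raises the barrier, counted from the reactant at its lowest located minimum, by 5.4 kcal/mol.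

Where does the step lead? The path ends with a reaction energy of -1.4 kcal/mol in electronic energy between the minima at the two ends of the path at ωB97M-V/def2-TZVP//B3LYP-D3(BJ)/def2-SVP in the gas phase. I also have a reaction energy of -0.3 kcal/mol in electronic energy between the minima at the two ends of the path at B3LYP-D3(BJ)/def2-SVP in the gas phase. The calculation adds a reaction energy of 0.9 kcal/mol in electronic energy between the separate, relaxed molecules of the two sides at ωB97M-V/def2-TZVP//B3LYP-D3(BJ)/def2-SVP in the gas phase.

The blind forecast of -8.0 kcal/mol for the reaction energy in electronic energy between the separate, relaxed molecules of the two sides at ωB97M-V/def2-TZVP//B3LYP-D3(BJ)/def2-SVP in the gas phase came out 8.9 kcal/mol too low.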